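`Cl[C:7]1=[CH:5][CH:2]=[CH:4]C1.FC(F)[CH:9]=[O:3]`

What happens to this ring closure when the group on C9 of the aldehyde changes from difluoromethyl to acetoxymethyl?

Let us begin with the drawing: `Cl[C:7]1=[CH:5][CH:2]=[CH:4]C1.FC(F)[CH:9]=[O:3]>>FC(F)[C@H:9]1[C@@:7]2(Cl)C[C@H:4]([CH:2]=[CH:5]2)[O:3]1`. The diene `Cl[C:7]1=[CH:5][CH:2]=[CH:4]C1` carries its chlorine on C7, one end of the diene, and C4 is the other end. The aldehyde `[O:3]=[CH:9]C(F)F` has a difluoromethyl group on C9, with two fluorines on the carbon attached to C9. Its partner in the comparison is `CC(=O)OC[CH:9]=[O:3]`, where the group on C9 is acetoxymethyl, and a methylene stands between C9 and the ester oxygen. Two new bonds must form, C7-C9 and C4-O3. In the same step C9-O3, C7-C5 and C2-C4 drop to single bonds, and C5-C2 rises to a double bond. The change therefore sits directly on C9, one of the atoms that takes a new bond.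

From these drawings the forecaster reasoned that the diene would supply electrons and the carbonyl would accept them. The forecaster argued that two fluorines next to C9 would pull density out of the carbonyl and make C9 more electrophilic. The ester oxygen should pull too, but that pull should be weaker across the methylene. The forecaster expected the difluoromethyl member to have the lower barrier, and it guessed a size for the gap between the two.

The level is ωB97M-V/def2-TZVP//B3LYP-D3(BJ)/def2-SVP in the gas phase, the energies are given in electronic energy and a barrier is counted from the separated molecules, unless something else is named. The members are compared by their exo transition states, and the endo ones are left out. The blind forecast that the difluoromethyl member would have the lower barrier holds: the barrier in electronic energy above the separated molecules at ωB97M-V/def2-TZVP//B3LYP-D3(BJ)/def2-SVP in the gas phase for the difluoromethyl member, 18.6 kcal/mol, is lower than that for the acetoxymethyl member, 21.1 kcal/mol. The size of the gap: the blind forecast of 3.0 kcal/mol for the gap by which the difluoromethyl member would lie below the other, both barriers taken in electronic energy above the separated molecules at ωB97M-V/def2-TZVP//B3LYP-D3(BJ)/def2-SVP in the gas phase, came out 0.5 kcal/mol too large, which counts as a hit. Going from the difluoromethyl member to the acetoxymethyl member, the barrier in electronic energy above the separated molecules at ωB97M-V/def2-TZVP//B3LYP-D3(BJ)/def2-SVP in the gas phase of the acetoxymethyl member lies 2.5 kcal/mol above that of the difluoromethyl member.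

Now look at the saddle points, beginning with the bond on the carbon that carries the change. The optimised structures show C7-C9 at 2.03 Å and C4-O3 at 2.07 Å at the transition state of the difluoromethyl member, and C7-C9 at 2.01 Å and C4-O3 at 2.03 Å at the transition state of the acetoxymethyl member. To compare progress as well as distance, we need one definition: the bond orders are of Wiberg's kind, in the IAO basis, at B3LYP-D3(BJ)/def2-SVP. With that in hand, the two members are about the same in the C7-C9 distance, the share of its change in bond order that C7-C9 has made and the share of its change in bond order that C4-O3 has made, all at the transition state.

Next comes the bond at the oxygen end, where C4-O3 at the transition state of the difluoromethyl member, 2.07 Å, is longer than that bond at the transition state of the acetoxymethyl member, 2.03 Å. As for the position along the path, the transition state is central in both members.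

Then we can ask where the step ends: the reaction energy in electronic energy between the separate, relaxed molecules of the two sides at ωB97M-V/def2-TZVP//B3LYP-D3(BJ)/def2-SVP in the gas phase for the acetoxymethyl member, -13.3 kcal/mol, is higher than that for the difluoromethyl member, -16.7 kcal/mol.

One more pair of barriers remains for you to set beside the first: the barrier in electronic energy above the separated molecules at B3LYP-D3(BJ)/def2-SVP in the gas phase for the acetoxymethyl member, 15.4 kcal/mol, is higher than that for the difluoromethyl member, 12.9 kcal/mol.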